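The forecaster thought straight away of the cyano group on sulfur in this drawing: `N#C[S@:6](=O)[O:1][CH2:4][C:9]#[CH:7]>>N#C[S@@:6](=O)([CH:7]=[C:9]=[CH2:4])=[O:1]`.

As drawn, from left to right, this step is a [2,3] rearrangement of a propargyl sulfinate to an allenyl sulfone.

Take the left side atom by atom. S6 carries the cyano group and one oxygen drawn double, and its other oxygen, O1, joins it to the methylene carbon C4. C4 is bonded to the alkyne, whose inner carbon is C9 and whose end carbon, with its hydrogen, is C7. The right side holds the same atoms, linked differently. C7-S6 forms and C4-O1 breaks. The chain from S6 through O1, C4 and C9 to C7 holds five atoms, and the new bond joins its two ends. O1-S6 rises to a double bond, so sulfur ends up with two oxygens drawn double. C9-C4 rises to a double bond, and C7-C9 drops from a triple to a double bond, which leaves the three carbons as an allene.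

The forecaster reasoned that the cyano group pulls electron density away from sulfur. It reasoned that this should make S6 a better acceptor for the incoming alkyne end, a premise that is probably mistaken, since in such a shift sulfur normally acts as the donor, through its lone pair. The forecaster argued that the sulfinate should also be a better leaving group from C4. It thought that both effects should loosen the carbon-oxygen bond and ease the shift. The forecaster judged the barrier accordingly and named a figure for it. For the transition state the forecaster pictured C4-O1 stretched well beyond its normal length. It expected C7-S6 to be still long there, because it thought that bonds to a large sulfur should form over a long range. The forecaster assumed a downhill step and concluded that the transition state should be central.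

Now to the calculation itself. Energies are given in free energy (harmonic, 1 M) at ωB97M-V/def2-TZVP//B3LYP-D3(BJ)/def2-SVP in the gas phase, unless something else is named, and a barrier is counted from the reactant at its lowest located minimum. The calculation gives a barrier in free energy (harmonic, 1 M) above the reactant at its lowest located minimum at ωB97M-V/def2-TZVP//B3LYP-D3(BJ)/def2-SVP in the gas phase that comes to 37.1 kcal/mol. The blind forecast of 27.0 kcal/mol for the barrier in free energy (harmonic, 1 M) above the reactant at its lowest located minimum at ωB97M-V/def2-TZVP//B3LYP-D3(BJ)/def2-SVP in the gas phase was 10.1 kcal/mol too low. The whole step comes with a reaction energy in free energy (harmonic, 1 M) between the separate, relaxed molecules of the two sides at ωB97M-V/def2-TZVP//B3LYP-D3(BJ)/def2-SVP in the gas phase that comes to -9.6 kcal/mol. The path runs in one stage.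

On to the geometry. In the optimised structures the carbon-oxygen bond has a C4-O1 distance of 1.44 Å at the reactant end of the path and a C4-O1 distance of 1.92 Å at the transition state. The forecast of 2.05 Å for C4-O1 was 0.13 Å too long, which counts as a hit. For the new bond to sulfur the computed path has a C7-S6 distance of 1.78 Å at the product end of the path and a C7-S6 distance of 2.29 Å at the transition state. The forecast of 2.45 Å for C7-S6 was 0.16 Å too long.

Lengths are one measure, and bond orders and charges are two more. Charges are IAO charges and bond orders are Wiberg bond orders in the IAO basis, at B3LYP-D3(BJ)/def2-SVP. The two bonds drawn as forming and breaking show a C7-S6 bond order of 0.31 at the transition state and a C4-O1 bond order of 0.44. Three further bonds belong beside them: a C9-C4 bond order of 1.41, an O1-S6 bond order of 0.98 and a C7-C9 bond order of 2.35. Along the path the sulfur goes from S6 with a charge of 1.32 e at the reactant end of the path to S6 with a charge of 1.57 e at the transition state. Its neighbour goes from O1 with a charge of -0.54 e at the reactant end of the path to O1 with a charge of -0.70 e at the transition state.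

How far have the two main bonds come at the saddle point? C7-S6 has made 41% of its change in bond order, and C4-O1 has made 52% of its change in bond order. On average the two forming and breaking bonds stand at 47% of their change in bond order. The blind forecast that the transition state would be central holds: the saddle point is central.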